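What stands on the reacting atoms in `C[C:7]1=[CH:5][CH:4]=[CH:9]CC1.C[C:1]#[C:2]C=O>>C[C@:7]12CC[C@H:9]([CH:4]=[CH:5]1)[C:2](C=O)=[C:1]2C`? C7 carries a methyl group, and C9 carries only a hydrogen. C1 carries a methyl group, and C2 carries the aldehyde group. The diene sits in a six-membered ring. What has to change can be read off as well: C7-C1 and C9-C2 form, C7-C5 and C4-C9 each drop to a single bond, C5-C4 rises to a double bond, and the triple bond C1-C2 ends as a double bond.

The step drawn here, read from left to right, is a Diels-Alder reaction with an alkyne as the dienophile.

Turning an acyl group about its bond to the alkyne carbon can give more than one saddle point, and only one of them is given here, so its barrier is not shown to be the lowest; a check of eight reactions of amide, aldehyde, trifluoromethyl ketone and diester alkynes (b3lyp-d3bj with def2-svp, up to five starts each) found two to four, the two lowest about the same in height on six, close on two.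

What could be said of the height of this step from the drawing alone? The forecaster reasoned that the ring locks the diene in the reactive arrangement and that no conformational penalty would be paid. It reasoned that the aldehyde on C2 would make the alkyne a good partner. The forecaster judged that the electronically favoured pairing would join C9 to C1. Joining C7 to C1 should set the two methyl groups on directly bonded carbons and force them past each other. Both effects should raise the barrier above what an activated alkyne and a locked diene would give. For the reaction energy, the forecaster reasoned that two strong sigma bonds would replace two pi bonds at a large net gain. It expected the new double bond to be conjugated with the aldehyde. Eclipsing in the bicyclic frame and the adjacent methyl groups should erode some of that gain.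

So how high is the barrier, and what does the word refer to? Here the level is ωB97M-V/def2-TZVP//B3LYP-D3(BJ)/def2-SVP in the gas phase, energies are told in electronic energy and a barrier is measured from the separated molecules, save where something else is named. On that footing the calculation gives a barrier of 21.4 kcal/mol in electronic energy above the separated molecules at ωB97M-V/def2-TZVP//B3LYP-D3(BJ)/def2-SVP in the gas phase. The blind forecast of 23.0 kcal/mol for the barrier in electronic energy above the separated molecules at ωB97M-V/def2-TZVP//B3LYP-D3(BJ)/def2-SVP in the gas phase proved 1.6 kcal/mol too high, which counts as a hit.

What does that number leave out? With zero-point energy included, the saddle point stands at a barrier of 23.2 kcal/mol in electronic energy with zero-point energy above the separated molecules at ωB97M-V/def2-TZVP//B3LYP-D3(BJ)/def2-SVP in the gas phase.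

The enthalpy of activation is the heat content of the saddle point minus that of the separated molecules, with zero-point and thermal motion counted in. For this step the enthalpy comes out as a barrier of 22.3 kcal/mol in enthalpy above the separated molecules at ωB97M-V/def2-TZVP//B3LYP-D3(BJ)/def2-SVP in the gas phase.

Free energy asks a further question, and its harmonic form answers with a barrier of 37.4 kcal/mol in free energy (harmonic, 1 atm) above the separated molecules at ωB97M-V/def2-TZVP//B3LYP-D3(BJ)/def2-SVP in the gas phase. Is the treatment of the low modes a matter of concern? Handled after Grimme, they give a barrier of 37.3 kcal/mol in free energy (low modes after Grimme, 1 atm) above the separated molecules at ωB97M-V/def2-TZVP//B3LYP-D3(BJ)/def2-SVP in the gas phase. The standard state remains to be checked. The harmonic form then yields a barrier of 35.5 kcal/mol in free energy (harmonic, 1 M) above the separated molecules at ωB97M-V/def2-TZVP//B3LYP-D3(BJ)/def2-SVP in the gas phase. The Grimme form yields a barrier of 35.4 kcal/mol in free energy (low modes after Grimme, 1 M) above the separated molecules at ωB97M-V/def2-TZVP//B3LYP-D3(BJ)/def2-SVP in the gas phase.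

Does the answer depend on the method, with the structures left untouched? Level after level on the same structures (the saddle point and the minima on both sides, from B3LYP-D3(BJ)/def2-SVP), the barrier in electronic energy above the separated molecules in the gas phase reads 14.6 kcal/mol at B3LYP-D3(BJ)/def2-SVP, 18.0 kcal/mol at B3LYP-D3(BJ)/def2-TZVP, 18.3 kcal/mol at M06-2X/6-31G(d), 15.7 kcal/mol at PBE0-D3(BJ)/def2-TZVP and 21.4 kcal/mol at ωB97M-V/def2-TZVP. Each can be set against the level of the geometry. Keeping the functional of the geometry, with B3LYP-D3(BJ)/def2-SVP as the reference, B3LYP-D3(BJ)/def2-TZVP//B3LYP-D3(BJ)/def2-SVP gives a barrier, counted from the separated molecules, that is 3.4 kcal/mol higher, in electronic energy in the gas phase. Changing the functional, with B3LYP-D3(BJ)/def2-SVP as the reference, M06-2X/6-31G(d)//B3LYP-D3(BJ)/def2-SVP gives a barrier, counted from the separated molecules, that is 3.7 kcal/mol higher, in electronic energy in the gas phase. The remaining comparison runs the same way: with B3LYP-D3(BJ)/def2-SVP as the reference, PBE0-D3(BJ)/def2-TZVP//B3LYP-D3(BJ)/def2-SVP gives a barrier, counted from the separated molecules, that is 1.1 kcal/mol higher, in electronic energy in the gas phase.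

Where does the step lead? The path ends with a reaction energy that comes to -48.7 kcal/mol in electronic energy between the minima at the two ends of the path at ωB97M-V/def2-TZVP//B3LYP-D3(BJ)/def2-SVP in the gas phase. The same two minima carry a reaction energy that comes to -46.6 kcal/mol in electronic energy between the minima at the two ends of the path at B3LYP-D3(BJ)/def2-SVP in the gas phase. The free molecules show a reaction energy that comes to -53.5 kcal/mol in electronic energy between the separate, relaxed molecules of the two sides at ωB97M-V/def2-TZVP//B3LYP-D3(BJ)/def2-SVP in the gas phase. The blind forecast of -42.0 kcal/mol for the reaction energy in electronic energy between the separate, relaxed molecules of the two sides at ωB97M-V/def2-TZVP//B3LYP-D3(BJ)/def2-SVP in the gas phase proved 11.5 kcal/mol too high.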